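Notes to self on the cyano-to-isocyano shift in `C#C[C@@:1](C)(O)[C:6]#[N:9]`, going to `[C-]#[N+][C@](C)(O)C#C`. What the forecaster could see: the two drawn structures, the list of bonds that change, and what was being asked. What it could not see: any number from the calculation, whether a length, a bond order, a charge or an energy.

Reading the structures. C1 is a quaternary carbon carrying a methyl group, a hydroxyl group, an ethynyl group and the cyano group. The cyano group is attached through its carbon, C6, and ends in N9. In the product the same unit is attached through N9, with a formal plus on N9 and a formal minus on C6. Two bonds are involved: C1-C6 breaks and C1-N9 forms. The link between C6 and N9 is drawn triple on both sides. The three reacting atoms make a three-membered ring at the transition state.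

The forecast, retold. The forecaster pictured C1 bridging the cyanide unit and held to both of its ends at once. It reasoned that the cyanide would carry negative charge and that C1 would take on cationic character. The forecaster thought the oxygen lone pair of the hydroxyl group could feed the developing empty orbital on C1, and it thought the ethynyl group could help as well. The forecaster argued that this help should bring the barrier down from that of a plain methyl migration. It expected the bridged arrangement still to cost a great deal, since the cyanide would have to come almost free as an ion. On the geometry, the forecaster reasoned that a stabilised, cation-like carbon would stand off from the cyanide. It expected both partial bonds to be stretched and about equal in length. The forecaster judged the bridging to be about symmetric, so it guessed a central transition state.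

Now the calculation, geometry before energy. C1-C6 is where the path starts, and the calculation gives C1-C6 measuring 1.49 Å at the reactant end of the path. At the other end it gives C1-N9 measuring 1.45 Å at the product end of the path. The saddle point in between has lengths of 2.23 Å for C1-N9 and 2.12 Å for C1-C6 at the transition state. It carries a single imaginary frequency of 302i cm-1, and C1-C6 makes up 53% of the stretching of the two forming and breaking bonds in the imaginary mode. As for the shape of the route, the path runs in one stage.

How much bonding is left in the three-membered ring? A note on definitions: the bond orders are of Wiberg's kind, in the IAO basis and the charges are IAO charges. The calculation gives C1-C6 with a bond order of 0.33 at the transition state and C1-N9 with a bond order of 0.23. In terms of progress, on average the two forming and breaking bonds stand at 45% of their change in bond order.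

The charges speak to the ion-pair picture. For the migrating carbon the calculation gives 0.22 e on C1 at the reactant end of the path and then 0.38 e on C1 at the transition state. For the carbon end of the cyanide it gives 0.11 e on C6 at the reactant end of the path and then -0.20 e on C6 at the transition state. For the nitrogen end it gives -0.21 e on N9 at the reactant end of the path and then -0.29 e on N9 at the transition state.

Energies next, with the convention stated once: what follows is electronic energy at B3LYP-D3(BJ)/def2-SVP in the gas phase wherever nothing else is named, with each barrier counted from the minimum at the reactant end of the path. For the climb to the bridged structure the calculation gives a barrier of 53.6 kcal/mol in electronic energy above the minimum at the reactant end of the path at B3LYP-D3(BJ)/def2-SVP in the gas phase. For the isocyano product against the cyano reactant it gives a reaction energy of 15.4 kcal/mol in electronic energy between the minima at the two ends of the path at B3LYP-D3(BJ)/def2-SVP in the gas phase.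

Verdicts, item by item. On the height of the climb: the blind forecast of 58.0 kcal/mol for the barrier in electronic energy above the minimum at the reactant end of the path at B3LYP-D3(BJ)/def2-SVP in the gas phase came out 4.4 kcal/mol too high. On the forming bond: the blind forecast of 1.95 Å for C1-N9 at the transition state came out 0.28 Å too short. On the breaking bond: the forecast of 1.98 Å for C1-C6 came out 0.14 Å too short, which counts as a hit. On where the saddle point lies along the path: the blind forecast that the transition state would be central holds: the transition state is central.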